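The forecaster saw two drawn molecules, the list of bonds that change, and the method to be used. It saw no energy, no distance and no bond order from the calculation.

What do the structures show? Partner A is `C[C:1]1=C[C:9]1(O)[OH:6]`, which bears C1, O6, H6 and C9, and partner B is `[CH2:3]=[NH:5]`, which bears C3 and N5. In partner A a ring of three carbon atoms holds C1 and C9. C9 carries two hydroxyl groups, one of them O6 with H6. C1 carries a methyl group. In partner B the carbon C3 is doubly bonded to N5. On the way to `C/[C:1](=C/[C:9](=[O:6])O)[CH2:3][NH2:5]`, C3-C1 forms and N5-H6 forms, while C9-C1 breaks and O6-H6 breaks. The reacting atoms form a ring of six atoms at the saddle point.

How high did the forecaster think the climb would be? The forecaster reasoned that the small ring stores energy and that stretching its bond would pay this back at once. It expected this repayment to keep the barrier down although four bonds change in the same step.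

Where on the path would the saddle point lie? The forecaster reasoned that the new carbonyl group and the neutral amine should put the product well below the complex. It therefore expected a transition state close to the starting materials. The proton should then still sit mostly on oxygen, with its old bond only slightly stretched. Its new bond to nitrogen should still be long.

Now the calculation, beginning with the proton. The reactant end of the path has an O6-H6 distance of 0.98 Å at the reactant end of the path, and the optimised saddle point has an O6-H6 distance of 1.09 Å at the transition state. On this distance, the forecast of 1.08 Å for O6-H6 was 0.01 Å too short, which counts as a hit.

What of the other side of the proton? On the nitrogen side the same structure has an N5-H6 distance of 1.43 Å. The forecast of 1.45 Å for N5-H6 was 0.02 Å too long, which counts as a hit.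

The two carbon-carbon bonds come next. The saddle point shows a C9-C1 distance of 1.89 Å and a C3-C1 distance of 2.50 Å. The vibration that carries the system over the top has a single imaginary frequency of 583i cm-1, and N5-H6 makes up 53% of the stretching of the four forming and breaking bonds in the imaginary mode.

How far have the bonds come? A convention is needed: charges are IAO charges and bond orders are Wiberg bond orders in the IAO basis, at B3LYP-D3(BJ)/def2-SVP. By this count C9-C1 stands at 51% of its change in bond order at the transition state, and C3-C1 stands at 21% of its change in bond order. For the proton, O6-H6 and N5-H6 are about equally far along at the transition state. Over the whole set, the four forming and breaking bonds have made 32% of their change in bond order on average at the transition state. As to the place of the saddle point on the path, the blind forecast that the transition state would be early holds: the saddle point is early.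

What does it cost each partner to reach that shape? The convention for the energies comes here: what follows is electronic energy at ωB97M-V/def2-TZVP on geometries from B3LYP-D3(BJ)/def2-SVP in the gas phase wherever nothing else is named, with each barrier counted from the complex of the two partners. Splitting the barrier between the partners, the 36.5 kcal/mol of electronic energy to distort partner A, the 1.9 kcal/mol of electronic energy to distort partner B and the electronic interaction energy of -27.0 kcal/mol between them add up to the barrier of 11.4 kcal/mol in electronic energy above the separated molecules at B3LYP-D3(BJ)/def2-SVP in the gas phase.

Where does the path end? The step closes with a reaction energy of -71.7 kcal/mol in electronic energy between the minima at the two ends of the path at ωB97M-V/def2-TZVP//B3LYP-D3(BJ)/def2-SVP in the gas phase.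

How high is the climb itself? The saddle point stands at a 29.2 kcal/mol barrier in electronic energy above the complex of the two partners at ωB97M-V/def2-TZVP//B3LYP-D3(BJ)/def2-SVP in the gas phase. For this height, the blind forecast of 20.0 kcal/mol for the barrier in electronic energy above the complex of the two partners at ωB97M-V/def2-TZVP//B3LYP-D3(BJ)/def2-SVP in the gas phase was 9.2 kcal/mol too low.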